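`[H]/N=[C:2](\C)[CH:3](C)[CH2:6][OH:1]`

The ring of atoms in which the bonds change holds four reacting atoms at the saddle point, O1, C2, C3 and C6, in the reaction drawn as `[H]/N=[C:2](\C)[CH:3](C)[CH2:6][OH:1]>>C[CH:3]=[CH2:6].[H]/N=[C:2](\C)[OH:1]`. In this step a carbon-oxygen bond forms, a carbon-carbon bond breaks, a carbon-oxygen bond breaks and a carbon-carbon single bond becomes a double bond; the steps of its class, steps that start from one molecule, taken from two public data sets and computed anew, all share this pattern of bonds between the same elements. The sorting looks at the changing bonds and at which of them share an atom, at nothing beyond in the molecule; the members hold up to 10 non-hydrogen atoms. The one reactant, `[H]/N=[C:2](\C)[CH:3](C)[CH2:6][OH:1]`, is an open chain of four carbon atoms, running from a methyl group through C2 and C3 to C6, with a further methyl group as a branch on C3. C2 is an imine carbon: it carries a double bond to a nitrogen that bears one hydrogen, and it is joined to the chain's end methyl group and to C3. C3 bears one hydrogen and the branching methyl group, and it is joined to both C2 and C6. C6 is a methylene carbon that holds O1, the oxygen of a hydroxyl group. In the reactant, three bonds separate O1 from C2. In the step, C2-O1 forms, C3-C2 breaks and C6-O1 breaks, and C3-C6, a single bond in the reactant, rises to a double bond. The one molecule becomes two. In propene, `[CH2:6]=[CH:3]C`, the new double bond joins C3, which now bears one hydrogen and the methyl group, to C6, which bears two hydrogens. In the imidic acid `[H]/N=[C:2](\C)[OH:1]`, C2 now bears O1 with its hydrogen, as well as the methyl group and the imine nitrogen. Measured from the minimum at the reactant end of the path, the two barriers share one level, B3LYP-D3(BJ)/def2-SVP, which also gave geometries and harmonic frequencies; the gas counts as ideal, 1 atm, 298.15 K; in this class one molecule passes through the saddle point. A free energy of activation holds more than the electronic barrier: the changes in zero-point energy and thermal enthalpy, and the entropy change times minus the temperature. In electronic energy the barrier is 74.1 kcal/mol, in free energy 71.2 kcal/mol: this step's correction comes to -2.9 kcal/mol. 325 of this class's steps give a median correction of -2.8 kcal/mol; their middle four fifths span -4.6 kcal/mol to -1.5 kcal/mol; the step told here lies inside that range. With only the electronic barrier of a further step in hand: take off 2.8 kcal/mol, keep 1.8 kcal/mol as margin; at least four of five counted steps lay inside. 74.1 kcal/mol less 2.8 kcal/mol leaves 71.3 kcal/mol; computed: 71.2 kcal/mol; the gap, 0.1 kcal/mol, lies inside the margin.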